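Two different groups sit on one ring carbon of `COC[C@:1]1(C)[CH:4]=[CH:5][CH2:9][S:2]1(=O)=O`, a methyl group and a methoxymethyl group, and that carbon stands next to a sulfur atom bearing two oxygen atoms. The ring is five-membered. The substituted carbon is C1, bonded to S2 and C4; the ring runs on through C5 to the methylene carbon C9 and back to S2, and the drawn double bond lies between C4 and C5. Two bonds must break to release sulfur dioxide: C1-S2 breaks and C9-S2 breaks. In the same step C1-C4 rises to a double bond, C5-C9 rises to a double bond and C4-C5 drops to a single bond.

Both paths change these same bonds, and they part in the geometry of the new C1-C4 double bond. The E-alkene path, `COC[C@:1]1(C)[CH:4]=[CH:5][CH2:9][S:2]1(=O)=O>>COC/[C:1](C)=[CH:4]/[CH:5]=[CH2:9].O=[S:2]=O`, leads to `[CH2:9]=[CH:5]/[CH:4]=[C:1](\C)COC`, in which the methoxymethyl group stands trans to C5. The Z-alkene path, `COC[C@:1]1(C)[CH:4]=[CH:5][CH2:9][S:2]1(=O)=O>>COC/[C:1](C)=[CH:4]\[CH:5]=[CH2:9].O=[S:2]=O`, leads to `[CH2:9]=[CH:5]/[CH:4]=[C:1](/C)COC`, in which that group stands cis to C5.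

From these structures the forecaster reasoned, mistakenly, that the two carbons leaving sulfur would turn in the same sense; thermal loss of sulfur dioxide from such a ring is disrotatory, so they turn in opposite senses. It reasoned that one group on C1 would swing to the inside of the emerging diene and meet the inside hydrogen on C9. The forecaster thought that the E-alkene path would send the methyl group to that inside place. The Z-alkene path would force the methoxymethyl group there. The forecaster judged that the methoxymethyl group would cost more in that place than the methyl group. It assumed that the ether oxygen would offer no compensating attraction to sulfur dioxide. The forecaster reasoned that the electronic part of the reaction would be identical on both paths. The forecaster expected that the E-alkene path would have the lower barrier. It guessed a size for the gap between the two barriers.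

The level is ωB97M-V/def2-TZVP//B3LYP-D3(BJ)/def2-SVP in the gas phase and the energies are given in electronic energy, unless something else is named; a barrier is counted from the reactant at its lowest located minimum. The blind forecast that the E-alkene path would have the lower barrier holds: the barrier in electronic energy above the reactant at its lowest located minimum at ωB97M-V/def2-TZVP//B3LYP-D3(BJ)/def2-SVP in the gas phase on the E-alkene path, 37.5 kcal/mol, is lower than that on the Z-alkene path, 39.2 kcal/mol. On the size of the separation, the blind forecast of 1.5 kcal/mol for the gap by which the E-alkene path would lie below the other, both barriers taken in electronic energy above the reactant at its lowest located minimum at ωB97M-V/def2-TZVP//B3LYP-D3(BJ)/def2-SVP in the gas phase, came out 0.2 kcal/mol too small, which counts as a hit. Set side by side, the barrier in electronic energy above the reactant at its lowest located minimum at ωB97M-V/def2-TZVP//B3LYP-D3(BJ)/def2-SVP in the gas phase of the Z-alkene path lies 1.7 kcal/mol above that of the E-alkene path, and the E-alkene path is favoured over the Z-alkene path, of the paths computed. A second pair of barriers stands beside these: the barrier in electronic energy above the reactant at its lowest located minimum at B3LYP-D3(BJ)/def2-SVP in the gas phase on the E-alkene path, 23.8 kcal/mol, is lower than that on the Z-alkene path, 25.5 kcal/mol. For the products of the two paths, the reaction energy in electronic energy between the separate, relaxed molecules of the two sides at ωB97M-V/def2-TZVP//B3LYP-D3(BJ)/def2-SVP in the gas phase on the E-alkene path, 17.7 kcal/mol, and that on the Z-alkene path, 18.4 kcal/mol, are about the same.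

The transition states are read through the two carbon-sulfur bonds, and by bond order is meant the Wiberg bond order in the IAO basis, at B3LYP-D3(BJ)/def2-SVP. The transition state is central in both paths. The E-alkene saddle point shows lengths of 2.36 Å for C1-S2 and 2.37 Å for C9-S2 at the E-alkene transition state. In bond order, C1-S2 has covered 57% of the way to its product bond order, and C9-S2 has covered 57% of the way to its product bond order. The Z-alkene saddle point shows lengths of 2.44 Å for C1-S2 and 2.21 Å for C9-S2 at the Z-alkene transition state. Measured the same way, C1-S2 has covered 60% of the way to its product bond order, and C9-S2 has covered 46% of the way to its product bond order.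

Each bond can now be followed across the two paths. For the bond to the quaternary carbon, C1-S2 at the E-alkene transition state, 2.36 Å, is shorter than that bond at the Z-alkene transition state, 2.44 Å, and the share of its change in bond order that C1-S2 has made at the E-alkene transition state, 57%, and that at the Z-alkene transition state, 60%, are about the same. For the bond to the methylene carbon, C9-S2 at the Z-alkene transition state, 2.21 Å, is shorter than that bond at the E-alkene transition state, 2.37 Å, and the share of its change in bond order that C9-S2 has made at the E-alkene transition state, 57%, is larger than that at the Z-alkene transition state, 46%.

Which distance at the transition state goes with the barrier in this pair?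

In this pair the lower barrier in electronic energy above the reactant at its lowest located minimum at ωB97M-V/def2-TZVP//B3LYP-D3(BJ)/def2-SVP in the gas phase goes with the longer C9-S2 distance at the transition state.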